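Seeing `c1(C)c(=O)[nH]c(n([C@H]2C[C@@H](O)[C@@](CO)(C2)[C:5]#[CH:7])c1)=O.c1c(F)ccc(c1)C[N:6]=[N+:1]=[N-:3]>>O=c1[nH]c(n([C@H]2C[C@@H](O)[C@]([c:5]3[n:3][n:1][n:6](Cc4ccc(cc4)F)[cH:7]3)(C2)CO)cc1C)=O`, the forecaster thought that neither partner was strongly activated. This is a cycloaddition of an azide to a terminal alkyne that gives the 1,4-triazole. The forecaster saw the structures, the bonds that change, the method and what was asked, but no number.

The forecaster reasoned that a saturated quaternary ring carbon gave the alkyne no conjugating or strongly electron-withdrawing group to lower its acceptor orbital. It reasoned that the methylene group would insulate the azide from the fluorobenzyl ring. The forecaster expected distortion to be the main cost, since the azide would have to bend away from linearity and the alkyne would have to bend at both carbons. The barrier should therefore resemble that of a simple alkyl azide with a simple alkyne. The forecaster reasoned that dispersion would stabilise the two partners in contact. The loss of part of that contact at the transition state should add some height. The forecaster judged that some of that contact might survive.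

For the two forming bonds, the forecaster expected the quaternary centre beside C5 to hold N3 back slightly. It reasoned that the terminal carbon C7 could approach N6 more closely and that N6 had the larger donor character. The forecaster concluded that C7-N6 would be slightly shorter than C5-N3.

In the reactants, C5 and C7 are the two carbons of the alkyne of the substrate, and N6, N1 and N3 are the three nitrogens of the fluorobenzyl azide. C7 bears a hydrogen, C5 bears the ring carbon, and N6 bears the methylene group. In the product, C7-N6 and C5-N3 are the new bonds, and C5, C7, N6, N1 and N3 make up the triazole ring.

A neural network potential named OrbMol v2 provided geometries and energies. The potential mimics ωB97M-V with def2-TZVPD. A small network trained on related steps at the potential's target DFT level corrected geometries and energies alike. Gas-phase electronic energy is meant, counted from the complex of both partners.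

How high is the step? The computation finds a 27.8 kcal/mol barrier. The blind guess of 22.0 kcal/mol for the barrier turned out 5.8 kcal/mol too low. The same step carries an energy of reaction of -69.8 kcal/mol from the first minimum to the last. Only one starting conformer and arrangement of the partners was followed.

Now the bonds. GFN2-xTB gave both the charges and the Wiberg bond orders. The computed structure has a bond order of 0.23 for C7-N6 at the transition state and a bond order of 0.23 for C5-N3. The bonds inherited from the alkyne and the azide appear with a bond order of 2.60 for C7-C5, a bond order of 1.48 for N6-N1 and a bond order of 2.08 for N1-N3. On the charges, the substrate has given up electron density at the transition state, and the fluorobenzyl azide has taken up electron density at the saddle point.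

The product has C7-N6 of length 1.35 Å at the product end of the path and C5-N3 at 1.36 Å at the product end. The distances at the transition state complete the account, and the computed structure shows C7-N6 of length 2.15 Å at the saddle. The forecast of 2.12 Å for C7-N6 was 0.03 Å too short. Its partner bond appears as C5-N3 at 2.22 Å in the transition state. The forecast of 2.22 Å for C5-N3 came out right to the printed digit.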